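Notes on one step, for later use: `CC/[CH:8]=[S+:9]/[O-:2].COC(=O)[C:4]#[C:3]C(F)(F)F>>CC[C@H:8]1[S:9][O:2][C:4](C(=O)OC)=[C:3]1C(F)(F)F`.

First thought on seeing these structures: the forecaster reasoned that C8 should be the nucleophilic end of the bent three-atom unit and that C3 should be the most electrophilic alkyne carbon, the one beta to the ester group.

As drawn, from left to right, this step is a 1,3-dipolar cycloaddition of a sulfine (a thiocarbonyl oxide) to an alkyne.

Here partner A is `CC/[CH:8]=[S+:9]/[O-:2]`, which bears O2, C8 and S9, and partner B is `COC(=O)[C:4]#[C:3]C(F)(F)F`, which bears C3 and C4. Reading the drawing: C8 carries an ethyl group, C4 the ester group and C3 the trifluoromethyl group. C8-C3 and O2-C4 are the two bonds that form, C8-S9 drops to a single bond, C3-C4 drops to a double bond, and the product is a five-membered ring of C8, S9, O2, C4 and C3.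

The forecaster reasoned that a polarised dipole and an electron-poor alkyne should make the two new bonds unequal at the transition state. It expected C8-C3 to be far advanced and O2-C4 to lag at a clearly longer distance. The forecaster reasoned that a reactive dipole and a doubly activated alkyne should keep the barrier down, and that bending the linear alkyne should cost something. The forecaster argued that trading a weak polar sulfur-oxygen link (a mistake, as that link stays and it is the C8-S9 π bond that is given up) and one alkyne bond for two new single bonds should release a great deal of energy, so the transition state should be early.

Now the computed structure. Along the path the bonds change in one stage, and the saddle point has a single imaginary frequency of 346i cm-1.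

Take the new carbon-carbon bond: the optimised geometry has a C8-C3 distance of 2.23 Å at the transition state. The forecast of 2.20 Å for C8-C3 came out 0.03 Å too short, which counts as a hit.

On the oxygen side, the same geometry shows an O2-C4 distance of 2.14 Å. The forecast of 2.60 Å for O2-C4 came out 0.46 Å too long.

For scale, the product has a C8-C3 distance of 1.52 Å at the product end of the path and an O2-C4 distance of 1.35 Å.

Next question: how far have the bonds come? Charges are IAO charges and bond orders are Wiberg bond orders in the IAO basis, at B3LYP-D3(BJ)/def2-SVP. The two new bonds carry a C8-C3 bond order of 0.34 at the transition state and an O2-C4 bond order of 0.28. The bonds already present in the partners stand at a C8-S9 bond order of 1.35, a C3-C4 bond order of 2.38 and an S9-O2 bond order of 1.17. In terms of progress, C8-C3 stands at 33% of its change in bond order, and O2-C4 stands at 25% of its change in bond order. The two forming bonds have made 29% of their change in bond order on average, and the step shows a synchronicity of 0.86 at the transition state. The blind forecast that the transition state would be early holds: the transition state is early.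

Charge crosses between the two molecules as well: partner A has given up 0.10 e of charge at the transition state, and partner B has taken up 0.10 e of charge at the transition state.

Energies come last. Unless something else is named, an energy here is an electronic energy at B3LYP-D3(BJ)/def2-TZVP on geometries from B3LYP-D3(BJ)/def2-SVP in the gas phase, and a barrier is counted from the separated molecules. Over the whole step the calculation gives a reaction energy in electronic energy between the separate, relaxed molecules of the two sides at B3LYP-D3(BJ)/def2-TZVP//B3LYP-D3(BJ)/def2-SVP in the gas phase that comes to -50.7 kcal/mol.

Reshaping the two molecules has its price, and the electronic distortion energy of partner A at B3LYP-D3(BJ)/def2-SVP in the gas phase, 11.3 kcal/mol, and that of partner B, 11.6 kcal/mol, are about the same. Set against that price is an electronic interaction energy of -20.0 kcal/mol between the two distorted partners at the transition state at B3LYP-D3(BJ)/def2-SVP in the gas phase.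

The climb itself first appears as a barrier in electronic energy above the separated molecules at B3LYP-D3(BJ)/def2-SVP in the gas phase that comes to 2.8 kcal/mol. The number to keep in these notes is a barrier in electronic energy above the separated molecules at B3LYP-D3(BJ)/def2-TZVP//B3LYP-D3(BJ)/def2-SVP in the gas phase that comes to 12.5 kcal/mol. The blind forecast of 12.0 kcal/mol for the barrier in electronic energy above the separated molecules at B3LYP-D3(BJ)/def2-TZVP//B3LYP-D3(BJ)/def2-SVP in the gas phase came out 0.5 kcal/mol too low, which counts as a hit.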